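`C/[N:9]=[N+:6](\C)[N-:5]C.FC(F)(F)[C:4]#[CH:8]>>C[N:9]1[N:6](C)[N:5](C)[C:4](C(F)(F)F)=[CH:8]1`

`C/[N:9]=[N+:6](\C)[N-:5]C.FC(F)[C:4]#[CH:8]>>C[N:9]1[N:6](C)[N:5](C)[C:4](C(F)F)=[CH:8]1`

Read from left to right, both reactions drawn here are of one class: each is a 1,3-dipolar cycloaddition of an azimine to an alkyne.

The single change between the two structures lies in the group on C4: the trifluoromethyl member has three fluorines on that group's carbon, and in the difluoromethyl member one of these is replaced by hydrogen. The rest of the two drawings is identical. The azimine is an open chain of three nitrogens, N9, N6 and N5, each bearing one methyl group; N6 carries the formal positive charge, N5 the formal negative charge, and N9 is joined to N6 by a double bond. The alkyne is terminal: C4 and C8 share the triple bond, and C8 bears a hydrogen. In each reaction two bonds form, N9-C8 and N5-C4. No bonded pair of atoms comes apart. N9-N6 drops to a single bond, and C8-C4, triple in the alkyne, is a double bond in the product. The varied group sits directly on a reacting atom: C4 is one end of the new bond N5-C4 and the neighbour of C8. Each product is a five-membered ring of N9, N6, N5, C4 and C8, with a methyl group on each nitrogen and no formal charges.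

The geometries come from B3LYP-D3(BJ)/def2-SVP for both levels; the two barriers have the same kind of zero: the separated molecules; a gap is called only where it is larger than 1.0 kcal/mol; the kind of energy and the medium stay the same throughout: electronic energy, in the gas phase.

At B3LYP-D3(BJ)/def2-SVP the barrier is 14.3 kcal/mol for the trifluoromethyl member and 15.9 kcal/mol for the difluoromethyl member: the trifluoromethyl member has the lower barrier, by 1.6 kcal/mol.

At B3LYP-D3(BJ)/def2-TZVP, the trifluoromethyl member has a barrier of 18.0 kcal/mol and the difluoromethyl member one of 19.6 kcal/mol; the trifluoromethyl member's is the lower by 1.6 kcal/mol.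

Going from B3LYP-D3(BJ)/def2-SVP to B3LYP-D3(BJ)/def2-TZVP, the barrier of the trifluoromethyl member moves by +3.7 kcal/mol, that of the difluoromethyl member by +3.7 kcal/mol: taken as the difluoromethyl member's barrier less the trifluoromethyl member's, the gap is +1.6 kcal/mol before the change and after, the same to the tenth.

Taking the counted pairs of the class together, 532 pairs of 359 reactions, the median size of a barrier's move is 5.1 kcal/mol, that of a gap's move 0.6 kcal/mol; 1.4 kcal/mol or less is the move of eight gaps in ten; of the 355 pairs whose gap is called at B3LYP-D3(BJ)/def2-SVP, the order at B3LYP-D3(BJ)/def2-TZVP is the same in 311, the reverse in none and too close to call in 44; this pair is among those counted.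

Should a further pair of this class come up, what the gap is at B3LYP-D3(BJ)/def2-SVP serves as the estimate at B3LYP-D3(BJ)/def2-TZVP, and eight of ten stay within 1.4 kcal/mol of that; the barriers themselves move at least twice as far: 5.1 kcal/mol in the median against 0.6 kcal/mol; none of these numbers says how accurate either level is.

Worked on this pair: a move of 0.0 kcal/mol, within the allowance of 1.4 kcal/mol; the trifluoromethyl member has the lower barrier at B3LYP-D3(BJ)/def2-SVP and at B3LYP-D3(BJ)/def2-TZVP alike: the order holds.

How often such an estimate holds was counted on some computed cases of the class; for further cases it may hold less often.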